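The bonds to be made and broken stand in `Fc1cc(F)cc([C@H:2]2[CH:8]=[CH:9][S:1]2)c1>>Fc1cc(F)cc(/[CH:2]=[CH:8]/[CH:9]=[S:1])c1`: S1-C2 breaks, C8-C2 rises to a double bond, C9-C8 drops to a single bond, and S1-C9 rises to a double bond. C2 carries the difluorophenyl group in both structures. The ring of the reactant is open in the product. As drawn, from left to right, this step is a four-electron ring opening of a 2H-thiete.

Three questions are open here. How high is the barrier of this step, in which kind of energy is it quoted, and from which starting point is it counted? Unless something else is named, an energy here is an electronic energy at ωB97M-V/def2-TZVP on geometries from B3LYP-D3(BJ)/def2-SVP in the gas phase and a barrier is counted from the reactant at its lowest located minimum. For the step as drawn, the calculation gives a barrier that comes to 23.4 kcal/mol in electronic energy above the reactant at its lowest located minimum at ωB97M-V/def2-TZVP//B3LYP-D3(BJ)/def2-SVP in the gas phase.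

What happens as the kind of energy changes? Zero-point energy comes next, and the step then has a barrier that comes to 22.5 kcal/mol in electronic energy with zero-point energy above the reactant at its lowest located minimum at ωB97M-V/def2-TZVP//B3LYP-D3(BJ)/def2-SVP in the gas phase. Going from electronic energy to electronic energy with zero-point energy at B3LYP-D3(BJ)/def2-SVP in the gas phase moves the barrier, counted from the reactant at its lowest located minimum, by 0.9 kcal/mol: the two values count as about the same. Enthalpy is the next kind along, and there the step has a barrier that comes to 22.4 kcal/mol in enthalpy above the reactant at its lowest located minimum at ωB97M-V/def2-TZVP//B3LYP-D3(BJ)/def2-SVP in the gas phase. Free energy brings a barrier that comes to 22.7 kcal/mol in free energy (harmonic, 1 atm) above the reactant at its lowest located minimum at ωB97M-V/def2-TZVP//B3LYP-D3(BJ)/def2-SVP in the gas phase. Going from electronic energy to free energy (harmonic, 1 atm) at B3LYP-D3(BJ)/def2-SVP in the gas phase moves the barrier, counted from the reactant at its lowest located minimum, by 0.7 kcal/mol: the two values count as about the same. A change of standard state gives a barrier that comes to 22.7 kcal/mol in free energy (harmonic, 1 M) above the reactant at its lowest located minimum at ωB97M-V/def2-TZVP//B3LYP-D3(BJ)/def2-SVP in the gas phase.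

The vibrations can also be treated in another way. In the treatment of low modes after Grimme, each vibration's entropy lies between that of a harmonic oscillator and that of a free rotor, the softer the vibration, the closer to the rotor, while zero-point energy and enthalpy stay harmonic. This treatment brings a barrier that comes to 22.7 kcal/mol in free energy (low modes after Grimme, 1 atm) above the reactant at its lowest located minimum at ωB97M-V/def2-TZVP//B3LYP-D3(BJ)/def2-SVP in the gas phase. Its counterpart at the other standard state is a barrier that comes to 22.7 kcal/mol in free energy (low modes after Grimme, 1 M) above the reactant at its lowest located minimum at ωB97M-V/def2-TZVP//B3LYP-D3(BJ)/def2-SVP in the gas phase.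

From where is the barrier counted? One molecule enters the step, so no partners have to be brought together. The end of the path offers a second starting point, which yields a barrier that comes to 23.4 kcal/mol in electronic energy above the minimum at the reactant end of the path at ωB97M-V/def2-TZVP//B3LYP-D3(BJ)/def2-SVP in the gas phase.

Where does the step lead? The step has a reaction energy that comes to -4.2 kcal/mol in electronic energy between the minima at the two ends of the path at ωB97M-V/def2-TZVP//B3LYP-D3(BJ)/def2-SVP in the gas phase. The path also has a reaction energy that comes to -12.2 kcal/mol in electronic energy between the minima at the two ends of the path at B3LYP-D3(BJ)/def2-SVP in the gas phase.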